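Two bonds have to be made in `Cl[C:7]1=[CH:2]C[CH:8]=[CH:4]1.COC(=O)[C:1](SC)=[CH2:3]>>COC(=O)[C@@:1]1(SC)[C@@H:8]2C[C@@H:2]([C:7](Cl)=[CH:4]2)[CH2:3]1`: C2-C3 and C8-C1. The diene is `Cl[C:7]1=[CH:2]C[CH:8]=[CH:4]1`, with its chlorine on C7, and the dienophile is `[CH2:3]=[C:1](SC)C(=O)OC`, whose C1 bears the methoxycarbonyl group and the methylsulfanyl group. In the same step, C2-C7, C4-C8 and C3-C1 each drop to a single bond, and C7-C4 rises to a double bond. C1, C3, C2, C7, C4 and C8 make up the new six-membered ring of the product, and the methylene carbon between C2 and C8 bridges it. As drawn, from left to right, this step is a Diels-Alder reaction. The saddle point on this path is endo, with the ester carbonyl group s-cis to the C3-C1 double bond, and its reacting atoms form a ring of six atoms.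

What, then, is its height? One saddle point carries several numbers under the name of barrier. Which kind of energy is being quoted, and from which level of theory? How far apart do those numbers lie? The level is ωB97M-V/def2-TZVP//B3LYP-D3(BJ)/def2-SVP in the gas phase, the energies are given in electronic energy and a barrier is counted from the separated molecules, unless something else is named. By that convention the calculation finds a 10.7 kcal/mol barrier at ωB97M-V/def2-TZVP//B3LYP-D3(BJ)/def2-SVP in the gas phase, in electronic energy, above the separated molecules.

The bare electronic energy is the start of a series. Zero-point energy is the vibrational energy that a molecule retains even at absolute zero. Once it is included, the step shows a 12.3 kcal/mol barrier at ωB97M-V/def2-TZVP//B3LYP-D3(BJ)/def2-SVP in the gas phase, in electronic energy with zero-point energy, above the separated molecules. Thermal terms come next. The following entry in the series is an 11.8 kcal/mol barrier at ωB97M-V/def2-TZVP//B3LYP-D3(BJ)/def2-SVP in the gas phase, in enthalpy, above the separated molecules. Free energy comes after it, and that part of the series opens with a 25.8 kcal/mol barrier at ωB97M-V/def2-TZVP//B3LYP-D3(BJ)/def2-SVP in the gas phase, in free energy (harmonic, 1 atm), above the separated molecules. The treatment of the low modes is the next thing to vary, and it brings a 26.5 kcal/mol barrier at ωB97M-V/def2-TZVP//B3LYP-D3(BJ)/def2-SVP in the gas phase, in free energy (low modes after Grimme, 1 atm), above the separated molecules. The standard state remains. Once it is changed, the two treatments stand at a 23.9 kcal/mol barrier at ωB97M-V/def2-TZVP//B3LYP-D3(BJ)/def2-SVP in the gas phase, in free energy (harmonic, 1 M), above the separated molecules and a 24.6 kcal/mol barrier at ωB97M-V/def2-TZVP//B3LYP-D3(BJ)/def2-SVP in the gas phase, in free energy (low modes after Grimme, 1 M), above the separated molecules.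

What do the same structures give at other levels of theory? One set of structures, the saddle point and the minima on both sides as optimised at B3LYP-D3(BJ)/def2-SVP, gives a barrier in electronic energy above the separated molecules in the gas phase of 4.5 kcal/mol at B3LYP-D3(BJ)/def2-SVP, 8.8 kcal/mol at M06-2X/6-311+G(d,p), 11.0 kcal/mol at M06-2X/def2-TZVP, 2.0 kcal/mol at PBE0-D3(BJ)/def2-SVP and 10.7 kcal/mol at ωB97M-V/def2-TZVP. Each of these can be set against the level of the geometry. Going from B3LYP-D3(BJ)/def2-SVP to M06-2X/6-311+G(d,p)//B3LYP-D3(BJ)/def2-SVP, in electronic energy in the gas phase, raises the barrier, counted from the separated molecules, by 4.3 kcal/mol, and going from B3LYP-D3(BJ)/def2-SVP to M06-2X/def2-TZVP//B3LYP-D3(BJ)/def2-SVP, in electronic energy in the gas phase, raises the barrier, counted from the separated molecules, by 6.5 kcal/mol. Going from B3LYP-D3(BJ)/def2-SVP to PBE0-D3(BJ)/def2-SVP//B3LYP-D3(BJ)/def2-SVP, in electronic energy in the gas phase, lowers the barrier, counted from the separated molecules, by 2.5 kcal/mol.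

Where does the step lead? The computed path has a reaction energy of -21.3 kcal/mol at B3LYP-D3(BJ)/def2-SVP in the gas phase, in electronic energy, between the minima at the two ends of the path. The step ends with a reaction energy of -26.3 kcal/mol at ωB97M-V/def2-TZVP//B3LYP-D3(BJ)/def2-SVP in the gas phase, in electronic energy, between the minima at the two ends of the path.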